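The structures as drawn, `CS[C:3]([O:2][CH2:9][C:1](c1ccco1)=[CH2:5])=[S:6]>>CS[C:3](=[O:2])[S:6][CH2:5][C:1](c1ccco1)=[CH2:9]`, put three groups on C3: a methylsulfanyl group, the doubly bonded S6 and the singly bonded O2. O2 is joined to the methylene carbon C9, and C9 to C1. C1 bears a furan ring through the ring carbon next to the furan oxygen, and its double bond runs to the terminal methylene carbon C5. The step drawn here, read from left to right, is a concerted [3,3] rearrangement of an O-allylic thiono compound to the S-allylic thiolo compound. S6-C5 forms and O2-C9 breaks. C3-O2 rises to a double bond and S6-C3 drops to a single bond. C9-C1 rises to a double bond and C1-C5 drops to a single bond. At the saddle point the six atoms C3, O2, C9, C1, C5 and S6 form a ring in a boat shape. In the product, C3 bears O2 as a carbonyl oxygen, S6 bears the methylene carbon C5, and C9 is the new terminal methylene carbon. Barriers from the reactant at its lowest located minimum, in electronic energy, in the gas phase, on geometries optimised at B3LYP-D3(BJ)/def2-SVP. +5.1 kcal/mol: by so much this step's barrier moves from B3LYP-D3(BJ)/def2-SVP, 24.3 kcal/mol, to ωB97M-V/def2-TZVP, 29.4 kcal/mol. The class's own record, 201 steps computed alike: a median move of +5.1 kcal/mol, eight of ten from +4.1 kcal/mol to +5.8 kcal/mol: this step lies inside that span. The barrier at ωB97M-V/def2-TZVP of a next step computed alike is estimated by its barrier at B3LYP-D3(BJ)/def2-SVP with the class's median added, give or take 1.0 kcal/mol: eight of ten or more of the counted steps lay inside. Taken as it is, this step's barrier at B3LYP-D3(BJ)/def2-SVP misses the one at ωB97M-V/def2-TZVP by 5.1 kcal/mol; adding the median gives 29.4 kcal/mol and leaves 0.0 kcal/mol: within the allowance. The 201 steps counted include this step.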